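`COC(=O)c1ccc([C:2]2=[CH:1][CH2:11][CH:5]=[CH:3][CH2:7]2)cc1`

Two methylene carbons, C11 and C7, carry the named hydrogens H11 and H7 in `COC(=O)c1ccc([C:2]2=[CH:1][CH2:11][CH:5]=[CH:3][CH2:7]2)cc1>>COC(=O)c1ccc(-[c:2]2[cH:1][cH:11][cH:5][cH:3][cH:7]2)cc1.[H][H]`. The step drawn here, read from left to right, is a loss of dihydrogen from a cyclohexa-1,4-diene to an arene. The reactant, `COC(=O)c1ccc([C:2]2=[CH:1][CH2:11][CH:5]=[CH:3][CH2:7]2)cc1`, contains a six-membered carbon ring with two double bonds, drawn between C1 and C2 and between C3 and C5. C11 is bonded to C1 and C5, and C7 is bonded to C3 and C2, placing each methylene carbon between two doubly bonded carbons. Each path round the ring from C11 to C7 passes through two atoms. C1, C3 and C5 each carry one hydrogen. C2 carries none; its substituent is a benzene ring with a methyl ester group at the para position, attached through the carbonyl carbon. This aryl group stands on a direct neighbour of C7, whereas C11 lies two bonds from C2. Two molecules stand on the product side. One is `COC(=O)c1ccc(-[c:2]2[cH:1][cH:11][cH:5][cH:3][cH:7]2)cc1`, in which the ring of C2 has become a benzene ring joined through C2 to the ester-bearing ring, and C11 and C7 each carry one hydrogen. The other is dihydrogen, `[H][H]`. The one new bond is H11-H7, and the two bonds that break are H11-C11 and C7-H7. Within the ring, C11-C1, C11-C5, C2-C7 and C7-C3 gain double-bond character, and C1-C2 and C3-C5 lose double-bond character. The energies are electronic, in the gas phase; the geometries come from B3LYP-D3(BJ)/def2-SVP and stay the same at both levels; a reaction energy is the difference between the separate, relaxed molecules of the two sides. This step's reaction energy is -1.6 kcal/mol at B3LYP-D3(BJ)/def2-SVP and 0.6 kcal/mol at ωB97M-V/def2-TZVP, a shift of +2.2 kcal/mol; so the reaction energy changes sign with the level. Within the class, over 117 counted steps, the same change of level shifts the reaction energy by +2.7 kcal/mol in the median, by +2.3 kcal/mol to +3.5 kcal/mol in eight of ten; this step is among those counted and lies under that span. On a further step of the class, add 2.7 kcal/mol to the value at B3LYP-D3(BJ)/def2-SVP, and the result estimates its reaction energy at ωB97M-V/def2-TZVP, give or take 0.8 kcal/mol, that span's farthest reach from its median; the margin is on the shift between the two levels alone, not on how accurate either level is. On this step: -1.6 kcal/mol plus 2.7 kcal/mol gives 1.1 kcal/mol; at ωB97M-V/def2-TZVP the calculation gives 0.6 kcal/mol, 0.5 kcal/mol away, inside the margin; since the margin is the span's longer side, a step beyond the end nearer the median can still lie inside it.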